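The bonds to make and break in `C/[CH:4]=[N:3]\O[C:2](=O)[C:8](=O)O>>C[CH:4]([N:3]1O[C:2]1=O)[C:8](=O)O`: C4-C8 forms, N3-C2 forms, C2-C8 breaks, and C4-N3 drops to a single bond. A class here gathers steps in which the same bonds change; in this step a carbon-carbon bond forms, a carbon-nitrogen bond forms, a carbon-carbon bond breaks and a carbon-nitrogen double bond becomes a single bond; its fellow members are steps that start from one molecule, from a public data set, recomputed here. For the class it counts which bonds change and which of them share an atom, nothing else in the molecule; no member has more than 10 non-hydrogen atoms. The reactant is one open chain. At one end a methyl group sits on C4, which also carries one hydrogen and is double-bonded to N3. N3 is bonded to an oxygen, and that oxygen links it to C2, the only path between those two atoms as drawn. C2 is a carbonyl carbon joined directly to C8, which makes two carbonyl groups side by side in the chain. C8 also carries a hydroxyl group, and that makes it the carbon of a carboxylic acid group. The step hands the acid group from C2 over to C4. At the saddle point the reacting atoms C4, N3, C2 and C8 form a ring of four atoms. New in the product is a three-membered ring of N3, the linking oxygen and C2, with C2 as its carbonyl carbon. C4 now bears the methyl group, one hydrogen, N3 and the acid group. Barriers from the minimum at the reactant end of the path, in electronic energy, in the gas phase, on geometries optimised at B3LYP-D3(BJ)/def2-SVP. Between B3LYP-D3(BJ)/def2-SVP and ωB97M-V/def2-TZVP this step's barrier moves by +1.0 kcal/mol: from 88.9 kcal/mol to 89.9 kcal/mol. For that change the class's median is -0.3 kcal/mol over 101 steps computed alike; eight of ten lie between -3.8 kcal/mol and +4.2 kcal/mol; this step lies inside that span. In the median the class hardly moves, by -0.3 kcal/mol: what matters is the allowance; what carries over to a next step computed alike is the barrier at B3LYP-D3(BJ)/def2-SVP plus the class's median, with an allowance of 4.5 kcal/mol, as an estimate of the barrier at ωB97M-V/def2-TZVP: the sum lay that near in eight of ten or more of the steps counted. Left as it stands, this step's 88.9 kcal/mol at B3LYP-D3(BJ)/def2-SVP lies 1.0 kcal/mol from its barrier at ωB97M-V/def2-TZVP; with the median added the sum reads 88.6 kcal/mol and misses by 1.3 kcal/mol: within the allowance; here the barrier at B3LYP-D3(BJ)/def2-SVP taken as it is lies nearer than the sum. The 101 steps counted include this step.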